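At the reactant end of the path stands a single molecule, `O=C(C(F)(F)F)[CH2:8][c:3]1[n:4][o:7][c:6](=O)[o:2]1`. Its five-membered ring runs from C3 through N4, O7, C6 and O2 back to C3. N4 thus has C3 and O7 as neighbours, O2 lies between C3 and C6, and C6 carries a carbonyl oxygen outside the ring. On C3 sits the methylene carbon C8, and C8 bears a carbonyl group with a trifluoromethyl group on it. The reaction as drawn is `O=C(C(F)(F)F)[CH2:8][c:3]1[n:4][o:7][c:6](=O)[o:2]1>>O=C(C(F)(F)F)[CH2:8][N:4]=[C:3]=[O:2].O=[C:6]=[O:7]`. The step drawn here, read from left to right, is a loss of carbon dioxide from a dioxazolone to an isocyanate (the Lossen type).

Comparing the two sides atom by atom gives the list of changes. On the right, C8 is bonded to N4, and N4, C3 and O2 make up a chain in which C3 stands between two double bonds. C6 and O7 have left with the carbonyl oxygen as carbon dioxide. C8-N4 is the new bond. C8-C3, N4-O7 and C6-O2 break, so the ring opens at two places and the methylene carbon changes its partner from C3 to N4. In the drawing, C3-O2 rises to a double bond, and O7-C6 rises to a double bond.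

These changes can be traced by bond order along the path. The bond orders are of Wiberg's kind, in the IAO basis and the charges are IAO charges. Do C8-N4, C8-C3, N4-O7 and C6-O2 change together or one after the other? Along the path N4-O7 lags behind C6-O2, and along the path N4-O7 changes before C8-C3. Along the path the bonds change in one stage. For the ring bonds C6-O2 and N4-O7, C6-O2 reaches half of its change at 17% of the stretch of the path in which the bonds change, and N4-O7 reaches half of its change at 36% of that stretch. At C8, C8-C3 reaches half of its change at 64% of that stretch, and C8-N4 reaches half of its change at 69% of that stretch.

Next comes the height of the path. The level is B3LYP-D3(BJ)/def2-SVP in the gas phase and the energies are given in electronic energy, unless something else is named; a barrier is counted from the minimum at the reactant end of the path. Where does the transition state lie? The transition state lies at 42% of the stretch of the path in which the bonds change. The four forming and breaking bonds have made 46% of their change in bond order at the transition state, on average: by that measure (under 40% early, over 60% late) it is central; where it lies on the way, in per cent of the stretch, is another measure. At the saddle point the atoms to look at are C8, N4, O7 and O2. 42% into the stretch of the path in which the bonds change, the electronic energy at B3LYP-D3(BJ)/def2-SVP in the gas phase stands at 38.1 kcal/mol above the minimum at the reactant end of the path; C8-N4 is 2.21 Å long (bond order 0.13), C8-C3 is 1.57 Å long (0.82), N4-O7 is 1.89 Å long (0.37), C6-O2 is 2.31 Å long (0.12). Which of the two ring bonds has gone further there, C6-O2 or N4-O7? At the transition state, C6-O2 is further along than N4-O7. The calculation gives a 38.1 kcal/mol barrier in electronic energy above the minimum at the reactant end of the path at B3LYP-D3(BJ)/def2-SVP in the gas phase. Beside it stands a 41.5 kcal/mol barrier in electronic energy above the minimum at the reactant end of the path at ωB97M-V/def2-TZVP//B3LYP-D3(BJ)/def2-SVP in the gas phase.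

The atoms to watch from here on are C8 and N4, where the new bond forms. 99% into the stretch of the path in which the bonds change, the electronic energy at B3LYP-D3(BJ)/def2-SVP in the gas phase stands at 14.6 kcal/mol below the minimum at the reactant end of the path; C8-N4 is 1.53 Å long (bond order 0.88), C8-C3 is 2.05 Å long (0.08), N4-O7 is 2.74 Å long (0.00), C6-O2 is 2.64 Å long (0.01). At 99% of that stretch the path is not yet at its end: the energy there lies 29.0 kcal/mol above the minimum at the product end of the path. The step has a reaction energy in electronic energy between the minima at the two ends of the path at B3LYP-D3(BJ)/def2-SVP in the gas phase that comes to -43.6 kcal/mol.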